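`C[C:5]([CH3:8])=[CH:3]/[CH:4]=[N:6]/c1ccc(C(=O)C(F)(F)F)cc1`

The bonds that have to be made and broken are H8-N6 and H8-C8, and both belong to the same hydrogen, H8, in `C[C:5]([CH3:8])=[CH:3]/[CH:4]=[N:6]/c1ccc(C(=O)C(F)(F)F)cc1>>C[C:5](=[CH2:8])/[CH:3]=[CH:4]\[NH:6]c1ccc(C(=O)C(F)(F)F)cc1`. As drawn, from left to right, this step is a [1,5] sigmatropic shift of hydrogen from a methyl group, cis to the imine carbon and facing the lone pair of nitrogen, to the nitrogen of a 1-azadiene, giving a dienamine. The starting material is an imine with a chain of four atoms, C5, C3, C4 and N6, drawn with alternating double and single bonds. C4 carries one hydrogen, is double-bonded to N6 and is joined by a single bond to C3. C3 also carries one hydrogen and is double-bonded to C5. C5 carries two methyl groups, and C8 is the carbon of the one that gives up H8. On the far end of the chain, N6 carries a benzene ring, and C3 and that ring are drawn on opposite sides of C4-N6. Para to N6 on the ring stands a ketone whose carbonyl carbon bears a trifluoromethyl group. C8 and N6 are linked through C5, C3 and C4, so H8 passes between the two ends of a chain of five atoms. In the product, C8-C5 rises to a double bond, which leaves C8 as a methylene end with two hydrogens. C3-C4 rises to a double bond, drawn with C5 and N6 on the same side. C5-C3 drops to a single bond, C4-N6 drops to a single bond, and N6 now bears the former H8 as a new N-H bond. Gas phase, electronic energies, barriers from the reactant at its lowest located minimum; the geometries come from B3LYP-D3(BJ)/def2-SVP. From B3LYP-D3(BJ)/def2-SVP to ωB97M-V/def2-TZVP this step's barrier goes from 24.5 kcal/mol to 28.7 kcal/mol: by +4.2 kcal/mol. In its class 193 steps are computed alike, median move +4.1 kcal/mol; the middle eight tenths reach from +3.4 kcal/mol to +4.7 kcal/mol: this step lies inside that span. For a next step computed alike expect the barrier at ωB97M-V/def2-TZVP within 0.7 kcal/mol of its barrier at B3LYP-D3(BJ)/def2-SVP plus the class's median: among the steps counted the allowance covered eight of ten or more. This step's own barriers, 24.5 kcal/mol at B3LYP-D3(BJ)/def2-SVP and 28.7 kcal/mol at ωB97M-V/def2-TZVP, differ by 4.2 kcal/mol; once the median is added the distance is 0.1 kcal/mol (the sum: 28.6 kcal/mol): within the allowance. The 193 steps counted include this step.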